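Groups on the reacting atoms, as drawn: `[CH:8]#[N+:3][CH2-:5].C[C:1]#[C:2]C1OCCO1>>C[C:1]1=[C:2](C2OCCO2)[CH:8]=[N:3][CH2:5]1`. The ylide is a chain of three atoms: C8 carries one hydrogen and a triple bond to N3, N3 carries the formal plus charge, and C5 is a methylene end with the formal minus charge. The alkyne is internal: C1 carries a methyl group, and C2 carries a dioxolane ring, attached through the ring carbon between the two oxygens. The step drawn here, read from left to right, is a 1,3-dipolar cycloaddition of a nitrile ylide to an alkyne. Two bonds form: C8-C2 joins the end of the ylide that has one hydrogen to the alkyne carbon with the dioxolane ring, and C5-C1 joins the methylene end to the alkyne carbon with the methyl group. New in the product is a five-membered ring of four carbons and one nitrogen, with no formal charges. In that ring C2-C1 is a double bond, C8 has a double bond to N3, and C5 is a methylene group between N3 and C1. On geometries from B3LYP-D3(BJ)/def2-SVP throughout: electronic energies in the gas phase, with barriers from the complex of the two partners. The barrier of this step: 11.6 kcal/mol at B3LYP-D3(BJ)/def2-SVP; 11.8 kcal/mol at B3LYP-D3(BJ)/def2-TZVP; the move, +0.2 kcal/mol. In its class 61 steps are computed alike, median move +0.4 kcal/mol; eight of ten are found in the span from -0.1 kcal/mol to +0.6 kcal/mol: this step lies inside that span. The class's median move, +0.4 kcal/mol, is slight, and the allowance is what counts; for a next step computed alike, put the B3LYP-D3(BJ)/def2-TZVP barrier at the B3LYP-D3(BJ)/def2-SVP barrier plus the class's median, allowance 0.5 kcal/mol: in eight of ten cases or more a counted step stayed within the allowance. Taken as it is, this step's barrier at B3LYP-D3(BJ)/def2-SVP misses the one at B3LYP-D3(BJ)/def2-TZVP by 0.2 kcal/mol; the median puts the sum at 12.0 kcal/mol, a distance of 0.2 kcal/mol: within the allowance. The 61 steps counted include this step.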